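The question is how high the barrier is for the step `C[CH:6]=[N+:3]=[N-:1].CC(C)[C:4]#[C:5]C>>CC(C)[C:4]1=[C:5](C)[N:1]=[N:3][C@@H:6]1C`, how long the two new bonds are at the transition state, and where that transition state stands on the path.

On first sight of the structures the forecaster reasoned that the diazo compound would act as the dipole and would close onto the triple bond through its two ends. The step drawn here, read from left to right, is a 1,3-dipolar cycloaddition of a diazo compound to an alkyne. Partner A is `C[CH:6]=[N+:3]=[N-:1]`, which bears N1, N3 and C6, and partner B is `C[C:5]#[C:4]C(C)C`, which bears C4 and C5.

The drawing can be read directly. C6 carries a methyl group and a hydrogen and is joined to N3, and N1 stands at the end of the chain. C4 carries the isopropyl group and C5 carries a methyl group. The product is a five-membered ring made of C4, C5, N1, N3 and C6. Two bonds form, C6-C4 and N1-C5. C6-N3 drops to a single bond, and C4-C5 is drawn triple on the left and double on the right.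

The forecaster reasoned that the alkyl groups would lift the energy of the dipole slightly and make the alkyne less reactive electronically. It reasoned that the isopropyl group on C4 would get in the way of the methyl group on C6. The barrier was therefore expected to lie a bit above that of the parent unsubstituted pair. For the geometry, the forecaster reasoned that the carbon end of the dipole would be the better donor and that the carbon-carbon bond would run ahead of the nitrogen-carbon bond. It expected the isopropyl group to stretch that leading bond somewhat. The forecaster judged that both new bonds would stay long of their single-bond values and that the alkyne would be only modestly bent. It concluded that the transition state should sit early on the path.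

The geometry comes from the calculation. The optimised structure shows a C6-C4 distance of 2.29 Å at the transition state. The forecast of 2.25 Å for C6-C4 is 0.04 Å shorter than the calculated value and counts as a hit. For the second new bond the same structure shows an N1-C5 distance of 2.32 Å. The forecast of 2.45 Å for N1-C5 is 0.13 Å longer than the calculated value and counts as a hit. The finished ring has a C6-C4 distance of 1.51 Å at the product end of the path and an N1-C5 distance of 1.44 Å.

How far has the bonding come at the saddle point? Here charges are IAO charges and bond orders are Wiberg bond orders in the IAO basis, at B3LYP-D3(BJ)/def2-SVP. The new bonds carry a bond order of 0.29 for C6-C4 at the transition state and a bond order of 0.24 for N1-C5. The older bonds of the dipole and the alkyne stand at a bond order of 1.31 for C6-N3, a bond order of 2.51 for C4-C5 and a bond order of 2.28 for N3-N1. C6-C4 has made 29% of its change in bond order, and N1-C5 has made 22% of its change in bond order. On average the two forming bonds stand at 25% of their change in bond order. The blind forecast that the transition state would be early holds: this is an early transition state.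

Which way has charge moved by this point? Partner A has given up 0.08 e of charge at the transition state, and partner B has taken up 0.08 e of charge at the transition state. One end of the dipole shows C6 with a charge of -0.24 e at the reactant end of the path and then C6 with a charge of -0.13 e at the transition state. Its other end shows N1 with a charge of -0.17 e at the reactant end of the path and then N1 with a charge of -0.12 e at the transition state.

What do the frontier orbitals look like? The calculation places the HOMO of partner A at -5.7 eV at B3LYP-D3(BJ)/def2-SVP and the LUMO of partner A at -1.2 eV at B3LYP-D3(BJ)/def2-SVP. Across from these stand the HOMO of partner B at -6.8 eV at B3LYP-D3(BJ)/def2-SVP and the LUMO of partner B at 1.2 eV at B3LYP-D3(BJ)/def2-SVP. The gap from the HOMO of partner B to the LUMO of partner A at B3LYP-D3(BJ)/def2-SVP, 5.5 eV, is smaller than the gap from the HOMO of partner A to the LUMO of partner B at B3LYP-D3(BJ)/def2-SVP, 6.9 eV.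

Energies come next, and unless the sentence names something else, read every energy as electronic energy at ωB97M-V/def2-TZVP on geometries from B3LYP-D3(BJ)/def2-SVP in the gas phase and every barrier as measured from the separated molecules. What does it cost to bring the two molecules into this geometry? The electronic distortion energy of partner B at B3LYP-D3(BJ)/def2-SVP in the gas phase, 11.5 kcal/mol, is smaller than that of partner A, 16.5 kcal/mol. The 16.5 kcal/mol of electronic energy to distort partner A, the 11.5 kcal/mol of electronic energy to distort partner B and the electronic interaction energy of -14.0 kcal/mol between them add up to the barrier of 14.0 kcal/mol in electronic energy above the separated molecules at B3LYP-D3(BJ)/def2-SVP in the gas phase.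

The surrounding medium comes in as well. At B3LYP-D3(BJ)/def2-SVP, in electronic energy, the SMD (solvation model based on density) continuum model of acetonitrile in place of the gas phase raises the barrier, counted from the separated molecules, by 1.3 kcal/mol. At B3LYP-D3(BJ)/def2-SVP, in electronic energy, the SMD (solvation model based on density) continuum model of toluene in place of the gas phase raises the barrier, counted from the separated molecules, by 1.2 kcal/mol.

The step as a whole comes out with a reaction energy of -57.6 kcal/mol at ωB97M-V/def2-TZVP//B3LYP-D3(BJ)/def2-SVP in the gas phase, in electronic energy, between the separate, relaxed molecules of the two sides.

How high, then, is the climb? Level after level on the same structures (the saddle point and the minima on both sides, from B3LYP-D3(BJ)/def2-SVP), the barrier in electronic energy above the separated molecules in the gas phase reads 14.0 kcal/mol at B3LYP-D3(BJ)/def2-SVP, 16.2 kcal/mol at B3LYP-D3(BJ)/def2-TZVP, 17.1 kcal/mol at M06-2X/6-311+G(d,p), 17.5 kcal/mol at ωB97X-D/6-311+G(d,p) and 17.3 kcal/mol at ωB97M-V/def2-TZVP. The blind forecast of 18.0 kcal/mol for the barrier in electronic energy above the separated molecules at ωB97M-V/def2-TZVP//B3LYP-D3(BJ)/def2-SVP in the gas phase lies 0.7 kcal/mol over the calculated value and counts as a hit.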